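The ring in which the bonds change holds five atoms, and the reaction as drawn names them: `COC(=O)[C:2]#[N+:1][O-:3].C/[CH:6]=[N:7]/c1ccccc1>>COC(=O)[C:2]1=[N:1][O:3][C@H:6](C)[N:7]1c1ccccc1`. C2, N1 and O3 come from `COC(=O)C#[N+][O-]`, C6 and N7 from `C/C=N/c1ccccc1`.

As drawn, from left to right, this step is a 1,3-dipolar cycloaddition of a nitrile oxide to an imine.

What has to change? C2-N7 and O3-C6 are the two new bonds. N7-C6 drops to a single bond. C2-N1 is drawn triple on the left and double on the right. The ester group stays on C2, the phenyl ring on N7 and the methyl group on C6.

Three things need answers before anyone quotes a height for this step. How high is the barrier? From what point is it counted? How much of the figure depends on the method applied to the same geometries?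

A height means something once its terms are stated. The setting, unless another is named: electronic energy, ωB97M-V/def2-TZVP//B3LYP-D3(BJ)/def2-SVP, the gas phase, with a barrier measured from the separated molecules. In those terms the calculation arrives at an 8.0 kcal/mol barrier above the separated molecules, in electronic energy at ωB97M-V/def2-TZVP//B3LYP-D3(BJ)/def2-SVP in the gas phase.

What is that zero worth, though? The two molecules do meet on the way. Once they have met, the count comes to a 15.3 kcal/mol barrier above the complex of the two partners, in electronic energy at ωB97M-V/def2-TZVP//B3LYP-D3(BJ)/def2-SVP in the gas phase.

How far apart do the two zeros lie with the method that made the geometries? Counted from the complex of the two partners the barrier in electronic energy at B3LYP-D3(BJ)/def2-SVP in the gas phase is 9.6 kcal/mol higher than counted from the separated molecules. One caution: in a basis of this size each partner borrows the other's basis functions once the two are close, which lowers the complex and the transition state by a few kcal/mol against the separated molecules (basis-set superposition).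

The next doubt concerns the method. What does each one say? The barrier in electronic energy above the separated molecules in the gas phase, always with the saddle point and the minima on both sides as optimised at B3LYP-D3(BJ)/def2-SVP, comes to 3.3 kcal/mol at B3LYP-D3(BJ)/def2-SVP, 2.4 kcal/mol at B3LYP-D3(BJ)/6-31G(d), 4.1 kcal/mol at PBE0-D3(BJ)/def2-SVP, 10.7 kcal/mol at ωB97X-D/def2-TZVP and 8.0 kcal/mol at ωB97M-V/def2-TZVP.

What does a change of basis set alone do? In electronic energy in the gas phase, the change from B3LYP-D3(BJ)/def2-SVP to B3LYP-D3(BJ)/6-31G(d)//B3LYP-D3(BJ)/def2-SVP moves the barrier, counted from the separated molecules, by 0.9 kcal/mol: the two values count as about the same. And a change of functional on the same basis set? In electronic energy in the gas phase, the change from B3LYP-D3(BJ)/def2-SVP to PBE0-D3(BJ)/def2-SVP//B3LYP-D3(BJ)/def2-SVP moves the barrier, counted from the separated molecules, by 0.8 kcal/mol: the two values count as about the same. And a change of both? In electronic energy in the gas phase, the change from B3LYP-D3(BJ)/def2-SVP to ωB97X-D/def2-TZVP//B3LYP-D3(BJ)/def2-SVP raises the barrier, counted from the separated molecules, by 7.4 kcal/mol.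

Where does all this lead? The product `COC(=O)C1=NO[C@H](C)N1c1ccccc1` closes the path. The step has a -37.7 kcal/mol reaction energy between the minima at the two ends of the path, in electronic energy at ωB97M-V/def2-TZVP//B3LYP-D3(BJ)/def2-SVP in the gas phase. The same path shows a -30.0 kcal/mol reaction energy between the minima at the two ends of the path, in electronic energy at B3LYP-D3(BJ)/def2-SVP in the gas phase.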